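`CCO[C@@H:7](C)[C:5](=O)[CH:1]=[N+:4]=[N-:3]`

C7-C1 has to be made, and C7-C5 and C1-N4 have to be broken. The reaction as drawn is `CCO[C@@H:7](C)[C:5](=O)[CH:1]=[N+:4]=[N-:3]>>CCO[C@@H:7](C)[CH:1]=[C:5]=O.[N:4]#[N:3]`. As drawn, from left to right, this step is a Wolff rearrangement. The starting material, `CCO[C@@H:7](C)[C:5](=O)[CH:1]=[N+:4]=[N-:3]`, is a diazo ketone. C5 is its carbonyl carbon. On one side C5 carries C1, a carbon with one hydrogen and the diazo group, in which N4 is bonded to C1 and N3 stands at the end of the chain. N4 bears the formal positive charge and N3 the formal negative charge. On its other side C5 carries C7, a stereocentre with an ethoxy group, a methyl group and one hydrogen. In the step, C7 passes from C5 to C1. N4 and N3 leave C1 as dinitrogen, `[N:4]#[N:3]`, a neutral molecule in which N4-N3 is a triple bond. The other product, `CCO[C@@H:7](C)[CH:1]=[C:5]=O`, is a ketene. C5-C1 rises to a double bond, and C5 keeps its double bond to oxygen, while C1 bears C7 and its one hydrogen. Every barrier is taken from the reactant at its lowest located minimum; the geometries are those optimised in the gas phase, and a solvent model enters by single-point energies on them; every barrier here is an electronic energy at B3LYP-D3(BJ)/def2-SVP. This step's barrier stands at 44.9 kcal/mol in a conductor-like polarizable continuum model of acetonitrile and at 45.2 kcal/mol in the SMD (solvation model based on density) continuum model of acetonitrile; the shift with the change of model is +0.3 kcal/mol. Among the steps counted for the class, 110 in all, eight of ten shifts lie from +0.3 kcal/mol to +0.8 kcal/mol, around a median of +0.6 kcal/mol; this step, itself counted, lies at the lower edge of that span. When a further step of the class is taken up, the barrier in the SMD model of acetonitrile is estimated as the one in the conductor-like model of acetonitrile plus 0.6 kcal/mol; the margin that goes with the estimate is 0.3 kcal/mol, the span's greatest distance from the median; that margin is on the change of model alone. This step's barrier by the rule is 44.9 kcal/mol plus 0.6 kcal/mol, which is 45.5 kcal/mol; the barrier computed in the SMD model of acetonitrile is 45.2 kcal/mol, so that 0.3 kcal/mol lies between the two, inside the margin; with nothing added the gap would be the same, 0.3 kcal/mol.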